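What sits on the reacting atoms of `COC(=O)[C:1]#[N+:2][N-:5]C.C[C:3](CO)=[CH2:6]>>COC(=O)[C:1]1=[N:2][N:5](C)[CH2:6][C@:3]1(C)CO`? C1 carries the ester group and is triply bonded to N2. N5, joined to N2, carries a methyl group. On the alkene side, C3 bears a methyl group and a hydroxymethyl group, and C6 is a methylene end. The step drawn here, read from left to right, is a 1,3-dipolar cycloaddition of a nitrile imine to an alkene. Partner A is `C[N-:5][N+:2]#[C:1]C(=O)OC`, which bears C1, N2 and N5, and partner B is `[CH2:6]=[C:3](C)CO`, which bears C3 and C6.

Which bonds have to change? Two bonds form, C1-C3 and N5-C6, while C1-N2 drops from a triple to a double bond and C3-C6 drops to a single bond. The product holds a ring of five atoms: C1, N2, N5, C6 and C3.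

What can be said before any calculation? The forecaster reasoned that joining C1 to the substituted carbon C3 was the harder pairing. It argued that the ester group would make C1 the electrophilic end, and that this end would rather reach C6. The forecaster concluded that both factors should push the barrier up. The electrophilic dipole should still hold it in check. For the geometry, the forecaster reasoned that C1-C3 should be further along than N5-C6, because the frontier orbital of the dipole should concentrate on C1. It expected the substitution at C3 to stretch C1-C3 and let N5-C6 catch up, so the two distances should be close. C1-C3 was still expected to be slightly shorter.

How long are the forming bonds at the saddle point? The optimised structure has C1-C3 at 2.42 Å and N5-C6 at 2.42 Å at the transition state. For the carbon-carbon contact, the forecast of 2.30 Å for C1-C3 is 0.12 Å shorter than the calculated value and counts as a hit. The forecast of 2.36 Å for N5-C6 is 0.06 Å shorter than the calculated value and counts as a hit. How far apart do these atoms end up? The ring closes with C1-C3 at 1.53 Å at the product end of the path and N5-C6 at 1.46 Å.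

A distance is one gauge. A second one is needed. By bond order is meant the Wiberg bond order in the IAO basis, by charge the IAO charge, at B3LYP-D3(BJ)/def2-SVP. The bond order of C1-C3 at the transition state, 0.22, and that of N5-C6, 0.20, are about the same. Put as progress, C1-C3 has made 23% of its change in bond order at the transition state, and N5-C6 has made 20% of its change in bond order. On the standing of the two bonds, the blind forecast that C1-C3 would be further along than N5-C6 at the transition state stays open: the calculation does not settle it. What of the bonds inside the partners? The same structure has a C1-N2 bond order of 1.94 at the transition state and a C3-C6 bond order of 1.66.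

Where does the saddle point lie between reactants and product? On average the two forming bonds stand at 22% of their change in bond order, and the saddle point is early. Along the path the bonds change in one stage.

What does it cost to bend each partner into that shape, and what is paid back? The setting, unless another is named: electronic energy, ωB97M-V/def2-TZVP//B3LYP-D3(BJ)/def2-SVP, the gas phase, with a barrier measured from the separated molecules. The electronic distortion energy of partner A at B3LYP-D3(BJ)/def2-SVP in the gas phase, 15.1 kcal/mol, is larger than that of partner B, 6.9 kcal/mol. Set against this is an electronic interaction energy of -20.6 kcal/mol between the two distorted partners at the transition state at B3LYP-D3(BJ)/def2-SVP in the gas phase.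

How high is the barrier, and how much does the answer depend on the method? One set of structures, the saddle point and the minima on both sides as optimised at B3LYP-D3(BJ)/def2-SVP, gives a barrier in electronic energy above the separated molecules in the gas phase of 5.5 kcal/mol at M06-2X/6-31G(d), 10.8 kcal/mol at M06-2X/def2-TZVP, 2.1 kcal/mol at PBE0-D3(BJ)/def2-SVP and 8.7 kcal/mol at ωB97M-V/def2-TZVP. The blind forecast of 15.0 kcal/mol for the barrier in electronic energy above the separated molecules at ωB97M-V/def2-TZVP//B3LYP-D3(BJ)/def2-SVP in the gas phase lies 6.3 kcal/mol over the calculated value.

Where does the step end? The calculation arrives at a reaction energy that comes to -75.2 kcal/mol in electronic energy between the separate, relaxed molecules of the two sides at ωB97M-V/def2-TZVP//B3LYP-D3(BJ)/def2-SVP in the gas phase.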